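`C[C:4]#[N+:7][O-:2].CC/[CH:9]=[CH:6]/[N+](=O)[O-]`

Five atoms make up the ring in which the bonds change: C4, N7 and O2 from one molecule, C9 and C6 from the other. The reaction as a whole is `C[C:4]#[N+:7][O-:2].CC/[CH:9]=[CH:6]/[N+](=O)[O-]>>CC[C@@H:9]1[C:4](C)=[N:7][O:2][C@H:6]1[N+](=O)[O-]`.

One molecule is acetonitrile oxide, `C[C:4]#[N+:7][O-:2]`. Its three-atom chain runs from C4 through N7 to O2. C4 is joined to N7 by a triple bond and N7 to O2 by a single bond, with the formal positive charge on N7 and the formal negative charge on O2. C4 also carries a methyl group. The other molecule is a nitrobutene, `CC/[CH:9]=[CH:6]/[N+](=O)[O-]`. Its double bond joins C9 and C6, and each of these two carbons bears one hydrogen. C9 carries an ethyl group and C6 a nitro group, and as drawn the two groups stand on opposite sides of the double bond.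

In this step C4-C9 forms between the carbon of the oxide and the carbon bearing the ethyl group, O2-C6 forms between the oxygen and the carbon bearing the nitro group, C4-N7 drops to a double bond, and C9-C6 drops to a single bond.

The product, `CC[C@@H:9]1[C:4](C)=[N:7][O:2][C@H:6]1[N+](=O)[O-]`, is a dihydroisoxazole, a five-membered ring that runs O2, N7, C4, C9, C6 and back to O2. The methyl group remains on C4, the ring carbon double-bonded to N7. The ethyl group remains on C9, which lies between C4 and C6. The nitro group remains on C6, the ring carbon joined to O2, and it keeps its own formal charges. C9 and C6 each retain one hydrogen and are drawn as stereocentres.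

For this reaction's class there is a card, counted over 40 reactions that we computed ourselves; as drawn, each is a 1,3-dipolar cycloaddition of a nitrile oxide to an alkene, and each has a path that joins its two ends; all of them pair a nitrile oxide with an (E)-1,2-disubstituted alkene, come from parent structures in which the group on the nitrile oxide's carbon and the (E) group on the beta carbon of the nitroalkene are varied, and have 10 to 12 non-hydrogen atoms in all. Energies are electronic energies at ωB97M-V/def2-TZVP//B3LYP-D3(BJ)/def2-SVP in the gas phase; a barrier counts from the separated molecules. From 8.7 kcal/mol to 15.9 kcal/mol run the middle eight tenths of the card's barriers; the median of all is 12.3 kcal/mol. Tried on its own members, each left out in turn, the median of the others misses the calculated barrier by 3.2 kcal/mol on the mean; 22% of these estimates lie within two kcal/mol. Made without this reaction, the estimate is 11.7 kcal/mol. Computed for this reaction itself, the barrier is 13.4 kcal/mol. Against the card's middle eight tenths this barrier lies inside the span. The estimate came out 1.7 kcal/mol too low, a miss smaller than the card's mean error of 3.2 kcal/mol. At the saddle point, for C4-C9 eight of ten of the card's reactions have 2.09 Å to 2.25 Å, the card estimates 2.19 Å, and the calculation gives 2.12 Å; for O2-C6 eight of ten of the card's reactions have 2.24 Å to 2.38 Å, the card estimates 2.31 Å, and the calculation gives 2.32 Å. As judged by how far its bonds have changed, the saddle point is early.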